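Notes to self on the hydroxymethyl shift in `CC(N)C(O)(CO)CC=O`. What the forecaster could see: the two drawn structures, the list of bonds that change, and the kind of calculation that was asked for. What it could not see: any energy, any length, any bond order. The whole step, with labels, is `CC(N)[C:8](C[CH:7]=[O:1])([OH:5])[CH2:3]O>>CC(N)[C:8](C[CH:7]([OH:1])[CH2:3]O)=[O:5]`.

Reading the drawing myself. C8 is the carbinol carbon; it carries the hydroxyl group O5-H5, the hydroxymethyl carbon C3, the amino-bearing side chain and a methylene group that leads on to the aldehyde carbon C7. C3-C8 breaks and C7-C3 forms, so the hydroxymethyl group moves from C8 to C7. O5-H5 breaks and O1-H5 forms, so the proton moves from one oxygen to the other. In the product `CC(N)[C:8](=[O:5])C[CH:7]([OH:1])[CH2:3]O` the drawing has a ketone at C8 and a secondary alcohol at C7.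

Now the forecast. The forecaster reasoned that the carbon shift and the proton shift would happen in one cyclic act. It pictured C3 bridging C8 and C7 across the one methylene between them, with the proton relay expected to close a second ring through the two oxygens. The forecaster thought that the migrating group would travel like a carbanion. It expected no real help from the side chain, from the methyl group or from the hydroxyl on C3. The forecaster argued that the climb should be costly because no acid or base is there to separate the proton transfer from the carbon migration. For the geometry, it expected the breaking bond at C3 to be stretched and the proton to sit about midway between O5 and O1. The forecaster reasoned that breaking and forming at carbon would be about balanced, so the saddle point should lie in the middle of the path.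

On to the computed numbers, geometry to begin with. The reacting atoms form a ring of six atoms at the saddle point. For the carbon that leaves C8, the optimised structures have C3-C8 measuring 1.55 Å at the reactant end of the path and C3-C8 measuring 2.34 Å at the transition state. On this distance, the forecast of 2.10 Å for C3-C8 is 0.24 Å shorter than the calculated value. The landing side of the same carbon shows C7-C3 measuring 2.15 Å. The proton comes next: the calculation finds O5-H5 measuring 1.07 Å and O1-H5 measuring 1.44 Å. The forecast of 1.25 Å for O1-H5 is 0.19 Å shorter than the calculated value.

Next question: how far has each bond come in bond order? A convention for my later self: charges are IAO charges and bond orders are Wiberg bond orders in the IAO basis, at B3LYP-D3(BJ)/def2-SVP. At the carbon end, C3-C8 has covered 69% of the way to its product bond order at the transition state, and C7-C3 has covered 41% of the way to its product bond order. At the proton end, O5-H5 has covered 29% of the way to its product bond order, and O1-H5 has covered 28% of the way to its product bond order. Worth keeping beside these: C3-C8 is further along than C7-C3 at the transition state. On this measure, breaking and forming at carbon are less balanced than the forecaster expected. The two bonds to H5 are a pair, in that along the path O5-H5 and O1-H5 change together. Over the whole set, the four forming and breaking bonds have made 42% of their change in bond order on average at the transition state. Regarding where the saddle point sits, the blind forecast that the transition state would be central holds: the saddle point is central.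

I also want the charges on the migrating carbon, reactant beside saddle point: C3 with a charge of -0.05 e at the reactant end of the path and C3 with a charge of -0.20 e at the transition state.

Energies to finish. The convention, said once: unless something else is named, an energy here is an electronic energy at ωB97M-V/def2-TZVP on geometries from B3LYP-D3(BJ)/def2-SVP in the gas phase, and a barrier is counted from the minimum at the reactant end of the path. Between the two ends the step comes with a -5.3 kcal/mol reaction energy in electronic energy between the minima at the two ends of the path at ωB97M-V/def2-TZVP//B3LYP-D3(BJ)/def2-SVP in the gas phase. The climb to the six-atom ring comes out as a 66.6 kcal/mol barrier in electronic energy above the minimum at the reactant end of the path at ωB97M-V/def2-TZVP//B3LYP-D3(BJ)/def2-SVP in the gas phase. For the height of that climb, the blind forecast of 48.0 kcal/mol for the barrier in electronic energy above the minimum at the reactant end of the path at ωB97M-V/def2-TZVP//B3LYP-D3(BJ)/def2-SVP in the gas phase lies 18.6 kcal/mol under the calculated value.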